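`COB(OC)[CH:5]=[CH2:6].C[C:7](=[O:8])[O:10][OH:4]`

Reading the drawing: C5 and C6 are the two carbons of a vinyl group, joined by a double bond. C5 carries one hydrogen and a boron atom, and that boron bears two methoxy groups. C6 is a methylene end with two hydrogens. In the other molecule, a methyl group sits on the carbonyl carbon C7, which has the double-bonded O8 and the single-bonded O10. O10 is bonded to O4, and O4 carries H4. The reaction as drawn: `COB(OC)[CH:5]=[CH2:6].C[C:7](=[O:8])[O:10][OH:4]>>COB(OC)[C@@H:5]1[CH2:6][O:4]1.C[C:7]([OH:8])=[O:10]`.

As drawn, from left to right, this step is an epoxidation of an alkene by a peracid (the Prilezhaev reaction).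

The alkene, `[CH2:6]=[CH:5]B(OC)OC`, is dimethyl vinylboronate, and the peracid, `C[C:7](=[O:8])[O:10][OH:4]`, is peracetic acid. Keep track of the oxygens here, they are easy to mix up. O4 is the atom handed over to the alkene. The O4-O10 bond breaks, and O4-H4 breaks as well. On the alkene side, C6-O4 forms and C5-O4 forms, both to that same oxygen, and C6-C5 drops to a single bond. On the acid side, H4-O8 forms, C7-O8 drops to a single bond, and O10-C7 rises to a double bond. New in the products: a three-membered ring of C5, C6 and O4, with C5 bearing the boron and its hydrogen and drawn as a stereocentre, and C6 a ring methylene. The other product is acetic acid, where O8 is now the hydroxyl oxygen with the former H4 on it and O10 the carbonyl oxygen.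

Barriers from the separated molecules, in electronic energy, in the gas phase, on geometries optimised at B3LYP-D3(BJ)/def2-SVP.

28.4 kcal/mol at M06-2X/def2-TZVP, 23.8 kcal/mol at ωB97M-V/def2-TZVP: this step's barrier moves by -4.6 kcal/mol between the two.

Of its class 149 steps are computed alike: for them that move has a median of -3.9 kcal/mol, and eight of ten lie between -4.4 kcal/mol and -3.1 kcal/mol: this step lies under the lower end of that span.

What to allow for on a next step of this class computed alike: 0.8 kcal/mol around the barrier at M06-2X/def2-TZVP with the class's median added, as in eight of ten or more of these steps.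

Held against this step: the sum, 24.5 kcal/mol, lies 0.7 kcal/mol from the barrier at ωB97M-V/def2-TZVP, 23.8 kcal/mol: inside the allowance.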